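`O=Cc1cccc([C:6]#[N+:9][S-:7])c1.[CH:1]#[CH:5]`

On C6 sits a benzene ring that carries a formyl group in the meta position. C6 is triple-bonded to N9, which bears the formal positive charge, and N9 is bonded to S7, which bears the formal negative charge. C1 and C5 are the two carbons of the alkyne, each with one hydrogen and no other group. The reaction as drawn is `O=Cc1cccc([C:6]#[N+:9][S-:7])c1.[CH:1]#[CH:5]>>O=Cc1cccc(-[c:6]2[n:9][s:7][cH:5][cH:1]2)c1`.

As drawn, from left to right, this step is a 1,3-dipolar cycloaddition of a nitrile sulfide to an alkyne.

Which bonds must form? Two of them, C6-C1 and S7-C5. The drawn product holds a ring of five atoms.

What should this cost, and what should it release? The forecaster reasoned that the dipole should be unstable and high in energy. It reasoned that the frontier orbitals of the dipole should lie close in energy to those of the alkyne. The aryl group and its formyl group were expected to raise the barrier slightly. The forecaster assumed that bending both linear partners toward the ring should cost energy. The forecaster reasoned that two pi bonds would be traded for two sigma bonds and an aromatic ring. It expected a strongly negative reaction energy because it mistakenly thought that a weak carbon-sulfur pi bond would be lost; the reactants have no carbon-sulfur bond, and the pi bonds lost belong to C6-N9 and C1-C5.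

How high is the barrier? What follows is electronic energy at ωB97M-V/def2-TZVP on geometries from B3LYP-D3(BJ)/def2-SVP in the gas phase wherever nothing else is named, with each barrier counted from the separated molecules. The calculation finds a barrier of 9.9 kcal/mol in electronic energy above the separated molecules at ωB97M-V/def2-TZVP//B3LYP-D3(BJ)/def2-SVP in the gas phase. The blind forecast of 16.0 kcal/mol for the barrier in electronic energy above the separated molecules at ωB97M-V/def2-TZVP//B3LYP-D3(BJ)/def2-SVP in the gas phase lies 6.1 kcal/mol over the calculated value.

What happens to that number when the geometries stay and the energy method changes? With the saddle point and the minima on both sides kept as optimised at B3LYP-D3(BJ)/def2-SVP, the barrier in electronic energy above the separated molecules in the gas phase comes to 6.2 kcal/mol at B3LYP-D3(BJ)/def2-SVP, 11.6 kcal/mol at B3LYP/6-31G(d), 10.9 kcal/mol at M06-2X/6-311+G(d,p), 11.4 kcal/mol at ωB97X-D/def2-TZVP and 9.9 kcal/mol at ωB97M-V/def2-TZVP.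

How far does each method stand from the one that supplied the geometries? Set against B3LYP-D3(BJ)/def2-SVP, B3LYP/6-31G(d)//B3LYP-D3(BJ)/def2-SVP raises the barrier, counted from the separated molecules, by 5.4 kcal/mol, both in electronic energy in the gas phase. Next, set against B3LYP-D3(BJ)/def2-SVP, M06-2X/6-311+G(d,p)//B3LYP-D3(BJ)/def2-SVP raises the barrier, counted from the separated molecules, by 4.7 kcal/mol, both in electronic energy in the gas phase. Finally, set against B3LYP-D3(BJ)/def2-SVP, ωB97X-D/def2-TZVP//B3LYP-D3(BJ)/def2-SVP raises the barrier, counted from the separated molecules, by 5.3 kcal/mol, both in electronic energy in the gas phase.

What does a continuum solvent do to the barrier? Going from the gas phase to a conductor-like polarizable continuum model of acetonitrile at B3LYP-D3(BJ)/def2-SVP, in electronic energy, raises the barrier, counted from the separated molecules, by 2.5 kcal/mol. Alongside it, going from the gas phase to the SMD (solvation model based on density) continuum model of acetonitrile at B3LYP-D3(BJ)/def2-SVP, in electronic energy, raises the barrier, counted from the separated molecules, by 2.3 kcal/mol. Going from the gas phase to a conductor-like polarizable continuum model of toluene at B3LYP-D3(BJ)/def2-SVP, in electronic energy, raises the barrier, counted from the separated molecules, by 1.3 kcal/mol. Alongside it, going from the gas phase to the SMD (solvation model based on density) continuum model of toluene at B3LYP-D3(BJ)/def2-SVP, in electronic energy, raises the barrier, counted from the separated molecules, by 1.6 kcal/mol.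

Where does the step lead?

The path ends with a reaction energy in electronic energy between the minima at the two ends of the path at ωB97M-V/def2-TZVP//B3LYP-D3(BJ)/def2-SVP in the gas phase that comes to -84.7 kcal/mol.

The same path carries a reaction energy in electronic energy between the minima at the two ends of the path at B3LYP-D3(BJ)/def2-SVP in the gas phase that comes to -77.4 kcal/mol.

The step also has a reaction energy in electronic energy between the separate, relaxed molecules of the two sides at ωB97M-V/def2-TZVP//B3LYP-D3(BJ)/def2-SVP in the gas phase that comes to -90.3 kcal/mol.

The blind forecast of -72.0 kcal/mol for the reaction energy in electronic energy between the separate, relaxed molecules of the two sides at ωB97M-V/def2-TZVP//B3LYP-D3(BJ)/def2-SVP in the gas phase lies 18.3 kcal/mol over the calculated value.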